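On seeing `C[C:7]1(C)[CH2:3]ON[C:2]1=[O:4]` turn into `C[C:7]1(C)[O:4][C:2]12[CH2:3]ON2`, the forecaster thought of a single shift of a carbon from one neighbour to the next. The drawn structures say this much. C3 is the methylene carbon of a five-membered ring, C7 carries the two methyl groups, and C2 bears the oxygen O4. C7-C3 breaks, C3-C2 forms, C7-O4 forms. The product has a three-membered ring of C7, O4 and C2, joined at C2 to a four-membered ring.

The forecaster reasoned that two small rings would replace a comfortable one, and that a strong carbon-oxygen double bond would be given up for two single bonds. It thought the methyl groups on C7 could steady some positive character there, and it thought the nitrogen on C2 could push electron density toward C2. The forecaster judged that neither could offset the loss. The barrier was therefore expected to be very large. The forecaster inferred that so costly a step should have a late transition state. The methylene carbon was expected to be almost free of C7 and largely bound to C2. O4 was expected to have come a good way toward its new bond with C7.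

What has to be known before any of this can be weighed? The geometry of the saddle point comes before the energy. How long is the breaking bond there? The bond starts from a C7-C3 distance of 1.53 Å at the reactant end of the path, and the optimised structure has a C7-C3 distance of 2.48 Å at the transition state. On this length, the forecast of 2.10 Å for C7-C3 was 0.38 Å too short.

And the oxygen? The calculation places a C7-O4 distance of 2.29 Å, against a C7-O4 distance of 1.47 Å at the product end of the path. The blind forecast of 1.85 Å for C7-O4 at the transition state was 0.44 Å too short.

The migrating carbon's new bond is the third length to ask for. The saddle point shows a C3-C2 distance of 1.65 Å, and the path ends with a C3-C2 distance of 1.52 Å at the product end of the path.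

Distances alone do not say how far a bond has come, so a second yardstick is needed: charges are IAO charges and bond orders are Wiberg bond orders in the IAO basis, at B3LYP-D3(BJ)/def2-SVP. By that yardstick C7-C3 stands at 92% of its change in bond order at the transition state, and C3-C2 stands at 77% of its change in bond order. For the oxygen, C7-O4 stands at 22% of its change in bond order. Is there one figure for the set? On average the three forming and breaking bonds stand at 64% of their change in bond order. Where on the path does the saddle point then lie? The blind forecast that the transition state would be late holds: this is a late transition state.

What moves at the top of the barrier? The structure has a single imaginary frequency of 568i cm-1, and C3-C2 makes up 78% of the stretching of the three forming and breaking bonds in the imaginary mode.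

Only the height remains, and a height needs a convention: what follows is electronic energy at ωB97M-V/def2-TZVP on geometries from B3LYP-D3(BJ)/def2-SVP in the gas phase wherever nothing else is named, with each barrier counted from the minimum at the reactant end of the path. The products lie at a reaction energy of 47.8 kcal/mol in electronic energy between the minima at the two ends of the path at ωB97M-V/def2-TZVP//B3LYP-D3(BJ)/def2-SVP in the gas phase. The climb comes out as a 96.8 kcal/mol barrier in electronic energy above the minimum at the reactant end of the path at ωB97M-V/def2-TZVP//B3LYP-D3(BJ)/def2-SVP in the gas phase. Against this figure, the blind forecast of 75.0 kcal/mol for the barrier in electronic energy above the minimum at the reactant end of the path at ωB97M-V/def2-TZVP//B3LYP-D3(BJ)/def2-SVP in the gas phase was 21.8 kcal/mol too low.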